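Two bonds are at stake in `CC(C)(C)[S:6][O:4][CH2:9][C:3]#[C:5]C1CC1>>CC(C)(C)[S@:6](=[O:4])[C:5](C1CC1)=[C:3]=[CH2:9]`: C5-S6 forms and C9-O4 breaks. Read the reactant along its chain. S6 carries the tert-butyl group and is bonded to O4, O4 is bonded to the methylene carbon C9, C9 is bonded to C3, and C3 is triple-bonded to C5, which carries the cyclopropyl ring. Now read the product. S6 is bonded to C5, O4-S6 is drawn as a double bond, C3-C9 is drawn as a double bond, and C5-C3 has gone from triple to double. The reacting atoms S6, O4, C9, C3 and C5 form a ring of five atoms at the transition state.

As drawn, from left to right, this step is a [2,3]-sigmatropic rearrangement of a propargylic sulfenate to an allenyl sulfoxide.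

So what do you want to ask of this step? How high is the barrier? From where do you count it? What happens to that number when you change the level of theory? And where does the step end up?

For all that follows, the level is ωB97M-V/def2-TZVP//B3LYP-D3(BJ)/def2-SVP in the gas phase, the energies are given in electronic energy and a barrier is counted from the reactant at its lowest located minimum, unless something else is named. On that count the saddle point carries a barrier of 22.6 kcal/mol at ωB97M-V/def2-TZVP//B3LYP-D3(BJ)/def2-SVP in the gas phase, in electronic energy, above the reactant at its lowest located minimum.

Is that the only place you can start from? The path itself begins at a minimum, and that is a starting point of its own. Counting from there, you get a barrier of 22.4 kcal/mol at ωB97M-V/def2-TZVP//B3LYP-D3(BJ)/def2-SVP in the gas phase, in electronic energy, above the minimum at the reactant end of the path.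

Now the level of theory. Take the same geometries and change only the level used for the energy: with the saddle point and the minima on both sides kept as optimised at B3LYP-D3(BJ)/def2-SVP, the barrier in electronic energy above the reactant at its lowest located minimum in the gas phase comes to 21.1 kcal/mol at B3LYP-D3(BJ)/def2-SVP, 23.2 kcal/mol at B3LYP/6-31G(d), 16.0 kcal/mol at B3LYP-D3(BJ)/def2-TZVP, 25.2 kcal/mol at ωB97X-D/6-311+G(d,p) and 22.6 kcal/mol at ωB97M-V/def2-TZVP.

How far does each one move against the geometry's own level? Take them in turn. For the first, going from B3LYP-D3(BJ)/def2-SVP to B3LYP/6-31G(d)//B3LYP-D3(BJ)/def2-SVP, in electronic energy in the gas phase, raises the barrier, counted from the reactant at its lowest located minimum, by 2.1 kcal/mol. For the next one along, going from B3LYP-D3(BJ)/def2-SVP to B3LYP-D3(BJ)/def2-TZVP//B3LYP-D3(BJ)/def2-SVP, in electronic energy in the gas phase, lowers the barrier, counted from the reactant at its lowest located minimum, by 5.1 kcal/mol. And for the third, going from B3LYP-D3(BJ)/def2-SVP to ωB97X-D/6-311+G(d,p)//B3LYP-D3(BJ)/def2-SVP, in electronic energy in the gas phase, raises the barrier, counted from the reactant at its lowest located minimum, by 4.1 kcal/mol.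

Where does the step lead, then, once you reach the allenyl sulfoxide? The step has a reaction energy of -2.4 kcal/mol at ωB97M-V/def2-TZVP//B3LYP-D3(BJ)/def2-SVP in the gas phase, in electronic energy, between the minima at the two ends of the path. It also shows a reaction energy of 5.2 kcal/mol at B3LYP-D3(BJ)/def2-SVP in the gas phase, in electronic energy, between the minima at the two ends of the path.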